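Whatever else is in doubt, the starting point is shared: both paths begin from the same two molecules, `C[C:6](C)=[S+:9][O-:1]` and `C[C:4]#[C:8]c1ccccn1`. In the one, C6 is doubly bonded to S9, S9 carries O1, and the formal charges stand on sulfur and oxygen. In the other, C4 and C8 are joined by a triple bond; C4 bears a methyl group and C8 a pyridine ring. Both paths also end in the same kind of product: a ring of five atoms holding C6, S9, O1, C4 and C8. In both, two bonds form, C6-S9 drops to a single bond, and the triple bond C4-C8 becomes a double bond.

What, then, is different? Only which alkyne carbon goes to which end of the sulfur compound. Path 1 is `C[C:6](C)=[S+:9][O-:1].C[C:4]#[C:8]c1ccccn1>>C[C:6]1(C)[S:9][O:1][C:8](c2ccccn2)=[C:4]1C`: C6-C4 and O1-C8 form, and oxygen ends up on the carbon with the pyridine ring. Path 2 is `C[C:6](C)=[S+:9][O-:1].C[C:4]#[C:8]c1ccccn1>>C[C:6]1(C)[S:9][O:1][C:4](C)=[C:8]1c1ccccn1`: C6-C8 and O1-C4 form, and oxygen ends up on the carbon with the methyl group. The reacting atoms are the same; the pairing is crossed.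

The drawings answer none of what has to be known next, and any talk of progress along a bond needs a measure: by bond order is meant the Wiberg bond order in the IAO basis, at B3LYP-D3(BJ)/def2-SVP. How far have the new bonds come at each transition state? How high is each barrier? Does the calculation favour either path?

At each transition state the reacting atoms form a ring of five atoms. Take path 1, bond by bond. C6-C4 has made 32% of its change in bond order at the transition state of path 1, and O1-C8 has made 27% of its change in bond order. Path 2 gets the same scrutiny. C6-C8 has made 28% of its change in bond order at the transition state of path 2, and O1-C4 has made 34% of its change in bond order.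

Do these four shares separate the paths? The two paths are about the same in the mean share of their change in bond order that the two forming bonds have made and the synchronicity, all at the transition state. And where on the way from the molecules to the ring do the transition states stand? The transition state is early in both paths.

Shares of bond order give no height. Heights come next. The level is ωB97M-V/def2-TZVP//B3LYP-D3(BJ)/def2-SVP in the gas phase and the energies are given in electronic energy, unless something else is named; a barrier is counted from the separated molecules. The two transition states can now be set side by side on one scale: from path 2 to path 1 the barrier in electronic energy above the separated molecules at ωB97M-V/def2-TZVP//B3LYP-D3(BJ)/def2-SVP in the gas phase goes up by 4.9 kcal/mol, from 20.3 kcal/mol to 25.2 kcal/mol.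

Does that gap amount to a verdict between them? In the calculation, path 2 is favoured over path 1, of the paths computed.

Two checks remain for a sceptic. The products are different rings: in one, O1 is bound to the carbon with the pyridine ring, in the other to the carbon with the methyl group. How do the two reaction energies stand? The reaction energy in electronic energy between the separate, relaxed molecules of the two sides at ωB97M-V/def2-TZVP//B3LYP-D3(BJ)/def2-SVP in the gas phase on path 1, -47.2 kcal/mol, is higher than that on path 2, -50.0 kcal/mol. And what do the barriers come to at the level of the geometries themselves? The barrier in electronic energy above the separated molecules at B3LYP-D3(BJ)/def2-SVP in the gas phase on path 1, 14.8 kcal/mol, is higher than that on path 2, 9.6 kcal/mol.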